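Read the groups off the drawing of `C[C:5](=O)/[C:1](C)=[N:4]\[CH:7]=[C:9]=[NH:6]>>[H]/[N:6]=[C:9](\[C:5](C)=O)[CH:7]=[N+:4]=[C-:1]C`: C1 carries a methyl group and is bonded to C5, the carbonyl carbon of an acetyl group, while C7 and N6 each carry one hydrogen. The steps of one class all share one pattern of changing bonds between the same elements; in this step a carbon-carbon bond forms, a carbon-carbon bond breaks, a carbon-nitrogen single bond becomes a double bond and a carbon-carbon double bond becomes a single bond; the members are steps that start from one molecule, taken from a public data set and computed anew. The sorting looks at the changing bonds and at which of them share an atom, at nothing beyond in the molecule; the members hold up to 9 non-hydrogen atoms. The reactant is an open chain. C1 and N4 are joined by a double bond, as in an imine, and a single bond links N4 to C7. C7 is double-bonded to C9 and C9 is double-bonded to N6, which makes this end of the chain a ketenimine. Three atoms, C1, N4 and C7, lie between C5 and C9 along the chain. In this step C5-C9 forms and C5-C1 breaks. C7-N4 rises to a double bond and C7-C9 drops to a single bond. At the saddle point C1, N4, C7, C9 and C5 form a ring of five atoms, and N6 lies outside it. In the product C9 is an imine carbon bearing the acetyl group. N4 is drawn with a positive formal charge between its double bonds to C7 and C1, and C1, now bearing its methyl group alone, is drawn with a negative formal charge. One level throughout, B3LYP-D3(BJ)/def2-SVP, geometries and harmonic frequencies included; 298.15 K, an ideal gas at 1 atm; in this class one molecule passes through the saddle point; each barrier is taken from the minimum at the reactant end of the path. Three terms lead from the electronic barrier to the free energy of activation: zero-point energy, thermal enthalpy, and minus the temperature times the entropy, each as a change. The electronic barrier of this step, 36.3 kcal/mol, becomes 37.5 kcal/mol in free energy: the correction amounts to +1.2 kcal/mol. Among 36 steps of this class the correction runs from -3.8 kcal/mol to -0.8 kcal/mol in four cases of five, with -2.3 kcal/mol as its median; the step told here lies over that range. To estimate a further step of this class, take 2.3 kcal/mol off its electronic barrier and expect to be within 1.5 kcal/mol, as for at least four in five counted steps. Applied here the rule yields 34.0 kcal/mol, the calculation 37.5 kcal/mol; that leaves 3.5 kcal/mol, which is outside the margin.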